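The forecaster saw the drawn structures of the two reactants and of the product, the list of bonds that change, and the method; it saw no computed energy, length or bond order. The reaction is `FC(F)(F)[C:7]#[N+:5][O-:1].O=C1C=CC(=O)[CH:9]=[C:4]1Cl>>O=C1C=CC(=O)[C@@H:9]2[O:1][N:5]=[C:7](C(F)(F)F)[C@:4]12Cl`, and partner A is `[O-:1][N+:5]#[C:7]C(F)(F)F`, which bears O1, N5 and C7, and partner B is `O=C1C=CC(=O)[C:4](Cl)=[CH:9]1`, which bears C4 and C9. Read off the drawing, partner A is a linear chain of three reacting atoms, with a formal negative charge on O1, a formal positive charge on N5, and a trifluoromethyl group on C7. Partner B is a six-membered ring with two carbonyl groups and two ring double bonds; the one that reacts joins C4, which carries the chlorine, to C9, which carries a hydrogen. In the product C7-C4 and O1-C9 are new bonds, C7-N5 drops to a double bond and C4-C9 drops to a single bond, so a five-membered ring is fused onto the six-membered one.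

The forecaster reasoned that the trifluoromethyl group pulls electron density out of partner A and that the two carbonyl groups do the same to the double bond of partner B. It reasoned that two partners depleted in this way would stabilise each other only weakly through their frontier orbitals, so that the barrier should not be very small. The forecaster assumed that partner A could be bent at small cost and that the ring double bond would be inclined toward addition, so the barrier was expected to stay moderate. On the two new bonds, the forecaster argued that the chlorine would donate toward C9 and would also encumber C4. It inferred that the oxygen end of partner A should be the end that the empty orbital of partner B seeks out. The carbon-oxygen contact was therefore expected to be the shorter one and the carbon-carbon contact the longer one. The forecaster judged that both contacts would still stand well away from their final lengths and that the transition state should be central.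

In the calculation the path has a single stage, and the reacting atoms form a ring of five atoms at the saddle point. The optimised saddle point has a C7-C4 distance of 2.15 Å at the transition state, against a C7-C4 distance of 1.52 Å at the product end of the path. For this carbon-carbon contact, the blind forecast of 2.28 Å for C7-C4 at the transition state was 0.13 Å too long, which counts as a hit. The other contact shows an O1-C9 distance of 2.26 Å, against an O1-C9 distance of 1.45 Å at the product end of the path. The blind forecast of 2.18 Å for O1-C9 at the transition state was 0.08 Å too short, which counts as a hit. The forecast that the carbon-oxygen contact would be the shorter one does not hold, however: at the transition state it is the longer of the two.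

The energies need a convention: the level is ωB97M-V/def2-TZVP//B3LYP-D3(BJ)/def2-SVP in the gas phase and the energies are given in electronic energy, unless something else is named; a barrier is counted from the complex of the two partners. Counted from the free reactants, the geometry-level result is a barrier in electronic energy above the separated molecules at B3LYP-D3(BJ)/def2-SVP in the gas phase that comes to 9.7 kcal/mol. Its parts are available, and the 20.6 kcal/mol of electronic energy to distort partner A, the 7.3 kcal/mol of electronic energy to distort partner B and the electronic interaction energy of -18.2 kcal/mol between them add up to the barrier of 9.7 kcal/mol in electronic energy above the separated molecules at B3LYP-D3(BJ)/def2-SVP in the gas phase. The height of the saddle point is then a barrier in electronic energy above the complex of the two partners at ωB97M-V/def2-TZVP//B3LYP-D3(BJ)/def2-SVP in the gas phase that comes to 19.3 kcal/mol. As to this height, the blind forecast of 12.0 kcal/mol for the barrier in electronic energy above the complex of the two partners at ωB97M-V/def2-TZVP//B3LYP-D3(BJ)/def2-SVP in the gas phase was 7.3 kcal/mol too low. Beyond the saddle point the cycloadduct is reached with a reaction energy in electronic energy between the minima at the two ends of the path at ωB97M-V/def2-TZVP//B3LYP-D3(BJ)/def2-SVP in the gas phase that comes to -36.2 kcal/mol.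

What remains is the place of the saddle point between the two ends of the path. For that question, by bond order is meant the Wiberg bond order in the IAO basis, by charge the IAO charge, at B3LYP-D3(BJ)/def2-SVP. Among the forming bonds, C7-C4 stands at 34% of its change in bond order at the transition state and O1-C9 stands at 27% of its change in bond order. Over both of them, the two forming bonds have made 30% of their change in bond order on average. On the position, the blind forecast that the transition state would be central does not hold: this is an early transition state.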